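The forecaster could see the structures of the two partners and of the product, the bonds that change, the level and the medium, and it could see no number of the calculation. The reaction as drawn is `CC(C)/[CH:2]=[S+:1]/[O-:7].Clc1cccc([CH:9]=[CH2:4])c1>>CC(C)[C@H:2]1[S:1][O:7][C@H:9](c2cccc(Cl)c2)[CH2:4]1`. The step drawn here, read from left to right, is a 1,3-dipolar cycloaddition of a sulfine (a thiocarbonyl oxide) to an alkene. Partner A is `CC(C)/[CH:2]=[S+:1]/[O-:7]`, which bears S1, C2 and O7, and partner B is `[CH2:4]=[CH:9]c1cccc(Cl)c1`, which bears C4 and C9. Read from the drawing, partner A has an isopropyl group on C2, C2 is doubly bonded to S1, and S1 bears O7; the formal charges are plus on S1 and minus on O7. Partner B has a terminal methylene carbon, C4, doubly bonded to C9, and C9 stands on a benzene ring that carries chlorine in the meta position. The product, `CC(C)[C@@H:2]1[CH2:4][C@@H:9](c2cccc(Cl)c2)[O:7][S:1]1`, is a saturated five-membered ring that runs C2, S1, O7, C9, C4 and back to C2, with the isopropyl group still on C2 and the chlorinated ring still on C9. Two bonds form, C2-C4 and O7-C9. C2-S1 drops to a single bond, and C4-C9 drops to a single bond. What the drawing leaves open is how long the two new bonds are at the transition state, how far along the path that point lies, and how high it stands.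

The forecaster reasoned that C2 would be the electrophilic end of the dipole and that O7 would carry the negative charge. It reasoned that this polarization would pair C2 with C4 and O7 with C9, and it expected positive character on C9 to spread into the chlorinated ring. The forecaster expected the C2-C4 bond to be considerably more advanced than O7-C9 at the transition state. It reasoned that O7-C9 would lag because the benzylic centre could tolerate charge and because the oxygen end would be the softer and less committed terminus, though it was mistaken about the softness, since the oxygen is the harder end of a sulfine. The forecaster judged that a sulfine would be a dipole of no special reactivity and that partner B would be an ordinary alkene; it reasoned that its barrier above the complex should rest on these two points. It expected an early transition state, with one bond still long and the ring only loosely organized.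

The path comes first. The path runs in one stage, and its saddle point has a single imaginary frequency of 360i cm-1. Of the stretching of the two forming bonds in the imaginary mode, C2-C4 makes up 79%. The optimised structure places C2-C4 at 2.08 Å at the transition state, and the forecast of 2.20 Å for C2-C4 is 0.12 Å longer than the calculated value and counts as a hit. On the oxygen side of the ring the geometry has O7-C9 at 2.40 Å. The forecast of 2.55 Å for O7-C9 is 0.15 Å longer than the calculated value and counts as a hit. In the closed ring the two bonds end with C2-C4 at 1.53 Å at the product end of the path and O7-C9 at 1.42 Å.

How far have the bonds come at the saddle point? For this question, by bond order is meant the Wiberg bond order in the IAO basis, by charge the IAO charge, at B3LYP-D3(BJ)/def2-SVP. The saddle point shows a bond order of 0.46 for C2-C4 at the transition state and a bond order of 0.23 for O7-C9. C2-C4 stands at 46% of its change in bond order, and O7-C9 stands at 24% of its change in bond order. On average the two forming bonds stand at 35% of their change in bond order. The blind forecast that the transition state would be early holds: the saddle point is early. As for the sequence, along the path O7-C9 lags behind C2-C4. Within the partners the same geometry holds a bond order of 1.26 for C2-S1 at the transition state, a bond order of 1.47 for C4-C9 and a bond order of 1.17 for S1-O7. Between the two molecules, partner B has given up 0.09 e of charge at the transition state, and partner A has taken up 0.09 e of charge at the transition state. The frontier orbitals of the two partners are the next thing to read. The gap from the HOMO of partner B to the LUMO of partner A at B3LYP-D3(BJ)/def2-SVP, 4.6 eV, is smaller than the gap from the HOMO of partner A to the LUMO of partner B at B3LYP-D3(BJ)/def2-SVP, 5.2 eV.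

What remains is the height of the step. Energies are given in free energy (harmonic, 1 atm) at ωB97X-D/def2-TZVP//B3LYP-D3(BJ)/def2-SVP in the gas phase, unless something else is named, and a barrier is counted from the complex of the two partners. This step's numbers are for its exo transition state, which lies above the endo one. Shaping the partners for the saddle point has a price, and the electronic distortion energy of partner B at B3LYP-D3(BJ)/def2-SVP in the gas phase, 6.8 kcal/mol, is smaller than that of partner A, 14.0 kcal/mol. The contact of the two then brings an electronic interaction energy of -14.9 kcal/mol between the two distorted partners at the transition state at B3LYP-D3(BJ)/def2-SVP in the gas phase. The 14.0 kcal/mol of electronic energy to distort partner A, the 6.8 kcal/mol of electronic energy to distort partner B and the electronic interaction energy of -14.9 kcal/mol between them add up to the barrier of 5.9 kcal/mol in electronic energy above the separated molecules at B3LYP-D3(BJ)/def2-SVP in the gas phase. Over the step as a whole comes a reaction energy in free energy (harmonic, 1 atm) between the minima at the two ends of the path at ωB97X-D/def2-TZVP//B3LYP-D3(BJ)/def2-SVP in the gas phase that comes to -17.9 kcal/mol. For the climb from the complex to the saddle point the calculation gives a barrier in free energy (harmonic, 1 atm) above the complex of the two partners at ωB97X-D/def2-TZVP//B3LYP-D3(BJ)/def2-SVP in the gas phase that comes to 27.5 kcal/mol. The blind forecast of 23.5 kcal/mol for the barrier in free energy (harmonic, 1 atm) above the complex of the two partners at ωB97X-D/def2-TZVP//B3LYP-D3(BJ)/def2-SVP in the gas phase lies 4.0 kcal/mol under the calculated value.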